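`C[Si](C)(C)O[C:2]1=[CH:6][C@@H:9](C)[S:4](=O)(=O)[CH2:3]1>>C[Si](C)(C)O[C:2](/[CH:6]=[CH:9]/C)=[CH2:3].O=[S:4]=O`

`C[C@H:9]1[CH:6]=[C:2](c2ccc(F)cc2)[CH2:3][S:4]1(=O)=O>>C/[CH:9]=[CH:6]/[C:2](c1ccc(F)cc1)=[CH2:3].O=[S:4]=O`

One class holds both reactions shown: taken from left to right as drawn, either one is a cheletropic loss of sulfur dioxide from a 3-sulfolene to a diene.

The single change between the two structures is the group on C2: a trimethylsiloxy group in the trimethylsiloxy member, a 4-fluorophenyl group in the 4-fluorophenyl member. The trimethylsiloxy group is bound to C2 through its oxygen, the 4-fluorophenyl group through a carbon of its benzene ring. The left-hand side of each reaction is one molecule, a five-membered ring of four carbons and one sulfur, and that sulfur carries two oxygens. The right-hand side is two molecules: sulfur dioxide, which holds S4, and an open-chain diene, which holds C3, C2, C6 and C9 in a row. The bonds C9-S4 and C3-S4 are gone on the right-hand side, and the ring with them. C9-C6 rises to a double bond. C2-C3 rises to a double bond. C6-C2 drops to a single bond. On the left-hand side the changed group stands directly on C2, an atom whose bonds change: C2 is one end of the ring double bond, and it is bonded to C3, which is bonded to S4. On the right-hand side the group stands on the same atom, now an inner carbon of the diene, between the methylene end C3 and C6.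

Which member has the lower, that is the more negative, reaction energy is said only for differences above 1.0 kcal/mol; right-hand side less left-hand side, taken between the separate, relaxed molecules of the two sides: that is either member's reaction energy; neither the kind of energy nor the medium changes: each number is an electronic reaction energy in the gas phase; at neither level is a structure relaxed again: reactants and products stand as optimised at B3LYP-D3(BJ)/def2-SVP. The trimethylsiloxy member's reaction energy at B3LYP-D3(BJ)/def2-SVP amounts to 8.6 kcal/mol, the 4-fluorophenyl member's to 10.2 kcal/mol; the two differ by 1.6 kcal/mol, with the trimethylsiloxy member the lower. The trimethylsiloxy member has a reaction energy of 16.6 kcal/mol at ωB97M-V/def2-TZVP, the 4-fluorophenyl member one of 18.2 kcal/mol, so that the trimethylsiloxy member lies 1.6 kcal/mol lower. On paper, the 4-fluorophenyl member's reaction forwards and the trimethylsiloxy member's backwards add up to an exchange, whose energy is the 4-fluorophenyl member's reaction energy less the trimethylsiloxy member's. The trimethylsiloxy member's reaction energy shifts by +8.0 kcal/mol between B3LYP-D3(BJ)/def2-SVP and ωB97M-V/def2-TZVP; the 4-fluorophenyl member's shifts by +8.0 kcal/mol: the difference stays at +1.6 kcal/mol, the same to the tenth. For 438 counted pairs from 294 reactions of the class, 0.7 kcal/mol is the median size of a difference's change, 9.0 kcal/mol that of a reaction energy's shift; in eight pairs out of ten the change is 1.4 kcal/mol or less; a lower member can be named at B3LYP-D3(BJ)/def2-SVP in 330 pairs: at ωB97M-V/def2-TZVP the same member is lower in 295, the other in none, and the call is too close in 35; this pair was itself counted for the class. Looking ahead to the next pair of this class, estimate the difference at ωB97M-V/def2-TZVP by the one at B3LYP-D3(BJ)/def2-SVP; eight times out of ten the two lie within 1.4 kcal/mol; of the 330 ranked pairs the ranking survives in 295; single reaction energies are shifted at least twice as much, 9.0 kcal/mol against 0.7 kcal/mol in the median; what is measured is the change of level, not the error of either level. The rule holds exactly here: the difference is the same to the tenth at both settings; the ranking is the same both times: the trimethylsiloxy member lies lower at B3LYP-D3(BJ)/def2-SVP and at ωB97M-V/def2-TZVP.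

How often such an estimate holds was counted on some computed cases of the class; for further cases it may hold less often.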